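Faced with `C(=O)(N1CC=CC1)c1cc(SC)[c:4]([O-:9])c(c1)C#N.[CH3:2][Br:1]>>C1C=CCN1C(=O)c1cc([c:4]([O:9][CH3:2])c(SC)c1)C#N.[Br-:1]`, the forecaster pictured one backside displacement at the methyl carbon C2, with O9 approaching opposite Br1. What happens here is a substitution of halide by an aryloxide. In the substrate, O9 stands on the ring carbon C4 and carries the formal negative charge. The two ring positions beside C4 bear a methylthio group and a cyano group. The ring position opposite C4 bears an amide group. The amide nitrogen belongs to a five-membered ring with one carbon-carbon double bond. As drawn, O9-C2 forms and C2-Br1 breaks in the same step. In the product the methyl group sits on O9, and bromide is a separate anion.

The forecaster judged O9 to be a poor nucleophile for an anion of this type. Its negative charge should spread into the ring and should be pulled further by the cyano group and the amide carbonyl. The methylthio group was thought to add little electronic help. The forecaster reasoned that this aryloxide would lose delocalisation as it committed its charge to the new bond. The forecaster concluded that the step would be only modestly exothermic. The forecaster expected a higher barrier than for a simple alkoxide. The forecaster reasoned that a weak nucleophile and a small drive would give a fairly central transition state, or a slightly late one. At that transition state C2-Br1 should be stretched, and O9-C2 should stay well beyond its final length.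

OrbMol v2 (a neural network potential) produced both energies and geometries. Values are gas-phase free energy (298 K, 1 atm, Grimme's treatment of low modes), counted from the partners' complex, unless noted. The computation returns a 21.7 kcal/mol barrier. The blind guess of 18.0 kcal/mol for the barrier turned out 3.7 kcal/mol too low. The path was traced from a single starting conformer.

Charges and Wiberg bond orders were computed with GFN2-xTB. Next comes the saddle point itself, whose optimised structure shows an angle O9-C2-Br1 of 174° in the transition state. The substrate has given up charge at the saddle point, and the bromomethane has taken up charge at the transition state. The two drawn bonds carry an O9-C2 bond order of 0.45 at the saddle and a C2-Br1 bond order of 0.43. The link between O9 and the ring has a C4-O9 bond order of 1.31.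

For the carbon-bromine bond, the computed geometries show C2-Br1 at 1.96 Å at the start of the path and a C2-Br1 distance of 2.54 Å at the saddle. The guess of 2.37 Å for C2-Br1 was 0.17 Å too short. For the new carbon-oxygen bond, the optimised structures have O9-C2 of length 1.44 Å in the path's last minimum and an O9-C2 distance of 1.88 Å at the saddle. The guess of 2.00 Å for O9-C2 turned out 0.12 Å too long. The potential approximates ωB97M-V with def2-TZVPD.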